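Question: how far can the median barrier of a class stand in for the barrier of one of its members?

The answer starts from the drawings of one case. The two reactants are `[H]/[N:5]=[CH:4]/C` and `N[CH:9]=[O:3]`, and the product is `C[CH:4]1[O:3][CH:9](N)[NH:5]1`. In the imine, N5 is doubly bonded to C4, which carries a methyl group. In the amide, C9 is doubly bonded to O3 and carries an amino group. The product is a ring of four atoms in which C4, O3, C9 and N5 are linked in turn. Two bonds form: N5-C9 is a new bond, and C4-O3 is a new bond as well. C9-O3 drops to a single bond, and C4-N5 drops to a single bond. The reacting atoms form a ring of four atoms at the saddle point, and nothing leaves either partner.

How high is the climb to that saddle point? For what comes next, the level is ωB97M-V/def2-TZVP//B3LYP-D3(BJ)/def2-SVP in the gas phase and the energies are given in electronic energy, unless something else is named; a barrier is counted from the complex of the two partners. For this addition the calculation finds a barrier of 49.2 kcal/mol in electronic energy above the complex of the two partners at ωB97M-V/def2-TZVP//B3LYP-D3(BJ)/def2-SVP in the gas phase. The four-membered product then lies at a reaction energy of 15.1 kcal/mol in electronic energy between the minima at the two ends of the path at ωB97M-V/def2-TZVP//B3LYP-D3(BJ)/def2-SVP in the gas phase. As to where the saddle point stands on the path, the transition state is central.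

Now the class, from which a barrier can be read before the case itself is treated.

What makes these reactions one class: N5-C9 and C4-O3 form, and C9-O3 and C4-N5 change their bond order; two reactant molecules; the RGD1 data set, computed anew at B3LYP-D3(BJ)/def2-SVP. Nothing else is shared by rule. The numbers of the class are counted over the 34 reactions of this class from the RGD1 data set that we have computed anew, each with a path of our own that joins its two ends.

The anchor is a median barrier of the class of 41.6 kcal/mol in electronic energy above the complex of the two partners. The upper end of the spread is marked by a 90th-percentile barrier of the class of 57.0 kcal/mol. What does the card say for the present case when that case is taken out of the count? Here the class card's estimate of 41.2 kcal/mol for the barrier in electronic energy above the complex of the two partners at ωB97M-V/def2-TZVP//B3LYP-D3(BJ)/def2-SVP in the gas phase, made without this reaction, came out 8.0 kcal/mol too low. How good is such a reading over the reactions counted? The test of the card yields a mean absolute error of 10.0 kcal/mol for the card's own estimate of the barrier in electronic energy (the median of the other members), each member left out in turn. In the same test, for 18% of the members the left-out estimate lies within two kcal/mol of the calculated barrier.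

The lengths of the two new bonds are the remaining question. The card holds a median N5-C9 length of 1.96 Å at the transition states of the class and a median C4-O3 length of 1.83 Å. The optimised saddle point of this reaction has lengths of 1.99 Å for N5-C9 and 1.80 Å for C4-O3 at the transition state. For the nitrogen-carbon contact, the class card's estimate of 1.94 Å for N5-C9 at the transition state, made without this reaction, came out 0.05 Å too short. For the carbon-oxygen contact, the class card's estimate of 1.84 Å for C4-O3 at the transition state, made without this reaction, came out 0.04 Å too long.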